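Read the groups off the drawing: `O=c1ccn(/C=C/[C@H]([C@@H](O)CO)[OH:8])c(=O)[nH]1.Cn1cc[n+:2]([C:7](C)=O)c1.CC(C)C(=O)[O-:6]>>C[C:7](=O)[O:8][C@H](/C=C/n1ccc(=O)[nH]c1=O)[C@@H](O)CO.CC(C)C(=O)[OH:6].Cn1cc[n:2]c1`. O8 is a hydroxyl oxygen and carries H8. The carbon bearing O8 also bears a carbon-carbon double bond, and the neighbouring carbon on its other side bears a second hydroxyl group, with a third on the end carbon. The double bond has, on its other end, a ring of six atoms, joined through a ring nitrogen, and that ring holds two carbonyl groups. C7 is the carbonyl carbon of an acetyl group, bonded to a methyl group and to N2. N2 is a ring nitrogen of the acetyl methylimidazolium and bears the formal positive charge. O6 is a carboxylate oxygen of the isobutyrate, which bears the formal negative charge.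

The drawing shows an acyl transfer from an acyl imidazolium ion to an alcohol, with a carboxylate taking the proton.

At C7, O8-C7 forms and C7-N2 breaks. At H8, O8-H8 breaks and H8-O6 forms. How long is each of these bonds at the saddle point? Where does H8 stand between O8 and O6?

For the bonds that break, the calculation returns C7-N2 at 1.45 Å at the reactant end of the path and O8-H8 at 0.99 Å at the reactant end of the path. The saddle point shows 1.92 Å for O8-C7 and 1.14 Å for H8-O6 and 1.51 Å for C7-N2 and 1.29 Å for O8-H8. Beside these stand, for the new bonds, O8-C7 at 1.35 Å at the product end of the path and H8-O6 at 1.02 Å at the product end.

GFN2-xTB gave the Wiberg bond orders. Which has changed further at the saddle point, the pair of bonds at C7 or the pair at H8? The new bonds show an O8-C7 bond order of 0.34 in the transition state and an H8-O6 bond order of 0.52. The bonds that break show a C7-N2 bond order of 0.84 and an O8-H8 bond order of 0.30.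

Now the energy: how high does the barrier lie, and where do the products lie?

Gas-phase electronic energy is meant, measured from the minimum on the reactant side; in that minimum the molecules form a single complex. The origin of the geometries and energies is a neural network potential named OrbMol v2. The potential approximates ωB97M-V/def2-TZVPD. The electronic energies were corrected by a small network trained on like steps at the potential's target DFT level. For this step the computation shows a barrier that comes to 11.3 kcal/mol. The step closes with a -16.6 kcal/mol reaction energy between the path's two minima, the products lying together as one complex. One conformer and arrangement of the partners was followed, and a lower one is not ruled out. The electronic energies hold no zero-point energy, while a hydrogen moves in this step. The drawing leaves out a hydrogen bond from the former H8 to N2, present at the end. A hydrogen bond that is not drawn joins a hydroxyl hydrogen of the substrate that stays on its atom to O6 at the start and at the transition state. At the end of this path the imidazole has left the carbon; a shallow tetrahedral adduct on the way is not ruled out at the reference level.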